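Let us start with what sits where on the board. We write the step as `COC(=O)C[N+:8](=[CH2:2])[O-:4].C1COC([C:9]#[CH:7])O1>>COC(=O)C[N:8]1[CH2:2][C:9](C2OCCO2)=[CH:7][O:4]1`. On the left, C2 is a bare methylene end on N8, which also carries O4 and a methylene bearing the ester group. In the alkyne, C7 has its hydrogen and C9 bears the dioxolane ring. Two bonds must form, C2-C9 and O4-C7, and C2-N8 drops to a single bond. On the right, N8, C2, C9, C7 and O4 make a ring of five atoms.

As drawn, from left to right, this step is a 1,3-dipolar cycloaddition of a nitrone to an alkyne.

Now we think about the barrier as the forecaster did. The forecaster reasoned that the bare methylene end would leave the dipole relatively reactive. It thought the acetal would be neither a strong acceptor nor a donor, so the alkyne should get no pronounced activation. It expected some contact between C2 and the dioxolane ring, and that this would raise the barrier a little.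

The overall energy change comes next. The forecaster reasoned that swapping the triple bond and the nitrone pi system for two new sigma bonds and a ring double bond would release a great deal of energy. It expected a greater release than from the corresponding alkene. It reasoned that the ring double bond would gain from conjugation with the ring oxygen. The weak nitrogen-oxygen bond of the product should temper this somewhat.

How high is the climb, then? The setting, unless another is named: electronic energy, ωB97M-V/def2-TZVP//B3LYP-D3(BJ)/def2-SVP, the gas phase, with a barrier measured from the complex of the two partners. Here we arrive at a barrier that comes to 15.2 kcal/mol in electronic energy above the complex of the two partners at ωB97M-V/def2-TZVP//B3LYP-D3(BJ)/def2-SVP in the gas phase. As to the height of the climb, the blind forecast of 15.5 kcal/mol for the barrier in electronic energy above the complex of the two partners at ωB97M-V/def2-TZVP//B3LYP-D3(BJ)/def2-SVP in the gas phase came out 0.3 kcal/mol too high, which counts as a hit.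

What does the method do to this number? Keeping the structures of the saddle point and of the minima on both sides as B3LYP-D3(BJ)/def2-SVP gave them, the barrier in electronic energy above the complex of the two partners in the gas phase is 11.7 kcal/mol at B3LYP-D3(BJ)/def2-SVP, 14.5 kcal/mol at B3LYP-D3(BJ)/def2-TZVP, 13.1 kcal/mol at M06-2X/6-31G(d), 15.9 kcal/mol at ωB97X-D/6-311+G(d,p) and 15.2 kcal/mol at ωB97M-V/def2-TZVP. We now take the methods one at a time. From B3LYP-D3(BJ)/def2-SVP to B3LYP-D3(BJ)/def2-TZVP//B3LYP-D3(BJ)/def2-SVP the barrier, counted from the complex of the two partners, rises by 2.8 kcal/mol; both barriers are in electronic energy in the gas phase. On the same structures, from B3LYP-D3(BJ)/def2-SVP to M06-2X/6-31G(d)//B3LYP-D3(BJ)/def2-SVP the barrier, counted from the complex of the two partners, rises by 1.4 kcal/mol; both barriers are in electronic energy in the gas phase. For the third comparison, from B3LYP-D3(BJ)/def2-SVP to ωB97X-D/6-311+G(d,p)//B3LYP-D3(BJ)/def2-SVP the barrier, counted from the complex of the two partners, rises by 4.2 kcal/mol; both barriers are in electronic energy in the gas phase.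

Next comes the medium, with four continuum settings to try. The barrier, counted from the complex of the two partners, moves by 0.9 kcal/mol on the way from the gas phase into a conductor-like polarizable continuum model of acetonitrile, at B3LYP-D3(BJ)/def2-SVP, in electronic energy: the two values count as about the same. Switching the model, the barrier, counted from the complex of the two partners, moves by 0.7 kcal/mol on the way from the gas phase into the SMD (solvation model based on density) continuum model of acetonitrile, at B3LYP-D3(BJ)/def2-SVP, in electronic energy: the two values count as about the same. Changing the solvent, the barrier, counted from the complex of the two partners, moves by 0.5 kcal/mol on the way from the gas phase into a conductor-like polarizable continuum model of toluene, at B3LYP-D3(BJ)/def2-SVP, in electronic energy: the two values count as about the same. With the remaining setting, the barrier, counted from the complex of the two partners, moves by 0.4 kcal/mol on the way from the gas phase into the SMD (solvation model based on density) continuum model of toluene, at B3LYP-D3(BJ)/def2-SVP, in electronic energy: the two values count as about the same.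

Where does the step lead? We find a reaction energy that comes to -49.9 kcal/mol in electronic energy between the minima at the two ends of the path at B3LYP-D3(BJ)/def2-SVP in the gas phase. We also find a reaction energy that comes to -51.2 kcal/mol in electronic energy between the minima at the two ends of the path at ωB97M-V/def2-TZVP//B3LYP-D3(BJ)/def2-SVP in the gas phase. Over the whole step, the blind forecast of -41.0 kcal/mol for the reaction energy in electronic energy between the minima at the two ends of the path at ωB97M-V/def2-TZVP//B3LYP-D3(BJ)/def2-SVP in the gas phase came out 10.2 kcal/mol too high.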